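`Cl[c:4]1o[cH:7][cH:3][cH:8]1.N#C/[CH:5]=[CH:9]/Cl`

Two bonds have to be made: C4-C5 forms and C7-C9 forms. No bond of the drawn structures breaks. Three double bonds give way instead: C4-C8 drops to a single bond, C3-C7 drops to a single bond, and C5-C9 drops to a single bond. In the same step C8-C3 rises to a double bond.

Who brings which atoms? The five-membered ring `Cl[c:4]1o[cH:7][cH:3][cH:8]1` carries chlorine on C4, next to the ring oxygen, and hydrogen on C7 on the oxygen's other side. The alkene `N#C/[CH:5]=[CH:9]/Cl` carries the cyano group on C5 and chlorine on C9. The cyano-bearing carbon therefore joins the chlorine-bearing ring carbon, and the product is the oxygen-bridged bicycle `N#C[C@@H:5]1[C@:4]2(Cl)O[C@@H:7]([CH:3]=[CH:8]2)[C@H:9]1Cl`.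

What does the saddle point look like? There the reacting atoms form a ring of six atoms, and the approach is exo.

On what footing do the energies stand? For everything below, the level is B3LYP-D3(BJ)/def2-SVP in the gas phase and the energies are given in electronic energy, unless something else is named; a barrier is counted from the separated molecules. The saddle point and the minima on both sides were optimised at that level; every other level named below is a single point on those structures.

How does the barrier differ at the other levels? Start with the hybrid paired with the Pople double-zeta basis: going from B3LYP-D3(BJ)/def2-SVP to M06-2X/6-31G(d)//B3LYP-D3(BJ)/def2-SVP, in electronic energy in the gas phase, raises the barrier, counted from the separated molecules, by 1.4 kcal/mol.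

What of the second level, which carries a triple-zeta basis? Here going from B3LYP-D3(BJ)/def2-SVP to PBE0-D3(BJ)/def2-TZVP//B3LYP-D3(BJ)/def2-SVP, in electronic energy in the gas phase, moves the barrier, counted from the separated molecules, by 0.1 kcal/mol, which counts as about the same.

Two range-separated levels remain. For one of them, going from B3LYP-D3(BJ)/def2-SVP to ωB97M-V/def2-TZVP//B3LYP-D3(BJ)/def2-SVP, in electronic energy in the gas phase, raises the barrier, counted from the separated molecules, by 4.4 kcal/mol. For the other, going from B3LYP-D3(BJ)/def2-SVP to ωB97X-D/6-311+G(d,p)//B3LYP-D3(BJ)/def2-SVP, in electronic energy in the gas phase, raises the barrier, counted from the separated molecules, by 4.2 kcal/mol.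

How high, then, is the barrier itself at each of these levels? In the same order, keeping the structures of the saddle point and of the minima on both sides as B3LYP-D3(BJ)/def2-SVP gave them, the barrier in electronic energy above the separated molecules in the gas phase is 16.6 kcal/mol at B3LYP-D3(BJ)/def2-SVP, 18.0 kcal/mol at M06-2X/6-31G(d), 16.7 kcal/mol at PBE0-D3(BJ)/def2-TZVP, 21.0 kcal/mol at ωB97M-V/def2-TZVP and 20.8 kcal/mol at ωB97X-D/6-311+G(d,p).

What does the step give back once both bonds are closed? The geometry's own level yields a reaction energy in electronic energy between the separate, relaxed molecules of the two sides at B3LYP-D3(BJ)/def2-SVP in the gas phase that comes to -10.0 kcal/mol. Next stands a reaction energy in electronic energy between the separate, relaxed molecules of the two sides at M06-2X/6-31G(d)//B3LYP-D3(BJ)/def2-SVP in the gas phase that comes to -16.4 kcal/mol. The third level has a reaction energy in electronic energy between the separate, relaxed molecules of the two sides at PBE0-D3(BJ)/def2-TZVP//B3LYP-D3(BJ)/def2-SVP in the gas phase that comes to -14.5 kcal/mol. Then comes a reaction energy in electronic energy between the separate, relaxed molecules of the two sides at ωB97M-V/def2-TZVP//B3LYP-D3(BJ)/def2-SVP in the gas phase that comes to -15.4 kcal/mol. The remaining single point returns a reaction energy in electronic energy between the separate, relaxed molecules of the two sides at ωB97X-D/6-311+G(d,p)//B3LYP-D3(BJ)/def2-SVP in the gas phase that comes to -14.7 kcal/mol.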